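Start with the drawing: `COc1cccc(/[C:7](=[CH:5]/[CH-:3][N+:2]#[C:6]C)[CH3:10])c1>>COc1cccc([C:7](/[CH:5]=[CH:3]\[N:2]=[CH:6]\C)=[CH2:10])c1`. C7 carries the methoxy-substituted benzene ring, a methyl group built on C10, and a double bond to C5. C5 is joined to C3, the carbon with the formal negative charge, and C3 is joined to N2, which has the formal positive charge. N2 is triply bonded to C6, and C6 carries a further methyl group.

As drawn, from left to right, this step is a [1,6] shift of hydrogen from a methyl group, cis to the dipole on the far carbon of the vinyl group, to the nitrile carbon of a C-vinyl nitrile ylide, giving a 2-azatriene.

What has to change? H10 leaves C10 and lands on C6: H10-C10 breaks and H10-C6 forms. Around them the drawn skeleton is rewritten. C10-C7 rises to a double bond, C5-C3 rises to a double bond, C7-C5 drops to a single bond, and N2-C6 drops from a triple to a double bond.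

What has to be known now is the geometry of the hydrogen's passage. In the calculation the two ends of the path have H10-C10 at 1.10 Å at the reactant end of the path and H10-C6 at 1.11 Å at the product end of the path. The saddle point between them has 1.44 Å for H10-C6 and 1.29 Å for H10-C10 at the transition state. Is it a true saddle point? The optimised structure has a single imaginary frequency of 997i cm-1. Which bonds carry that motion? Of the stretching of the two forming and breaking bonds in the imaginary mode, H10-C6 makes up 54%.

Lengths are one measure; the next is bond order: the bond orders are of Wiberg's kind, in the IAO basis and the charges are IAO charges, at B3LYP-D3(BJ)/def2-SVP. How far has each bond come? H10-C10 stands at 43% of its change in bond order at the transition state, and H10-C6 stands at 41% of its change in bond order. Put side by side, H10-C10 and H10-C6 are about equally far along at the transition state. Where does that place the saddle point? The two forming and breaking bonds have made 42% of their change in bond order on average at the transition state, and this is a central transition state. Does the moving hydrogen change its charge on the way? The calculation has a charge of 0.13 e on H10 at the reactant end of the path and a charge of 0.12 e on H10 at the transition state. Does an intermediate interrupt the passage? The path runs in one stage.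

Only the cost remains to be asked, and for that a convention is needed: here the level is ωB97M-V/def2-TZVP//B3LYP-D3(BJ)/def2-SVP in the gas phase, energies are told in electronic energy with zero-point energy and a barrier is measured from the minimum at the reactant end of the path, save where something else is named. How high is the climb? The calculation gives a 10.0 kcal/mol barrier at ωB97M-V/def2-TZVP//B3LYP-D3(BJ)/def2-SVP in the gas phase, in electronic energy with zero-point energy, above the minimum at the reactant end of the path. And where does the step end? The two minima are separated by a reaction energy of -23.5 kcal/mol at ωB97M-V/def2-TZVP//B3LYP-D3(BJ)/def2-SVP in the gas phase, in electronic energy with zero-point energy, between the minima at the two ends of the path.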